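The alkene `[CH2:2]=[C:3](C)C1CCCC1` carries a methyl group and a cyclopentyl group on C3, and C2 is a methylene end. Its partner `[N-:4]=[N+:7]=[O:8]` is a chain of three atoms, N4, N7 and O8, with N7 in the centre. The reaction as drawn is `[N-:4]=[N+:7]=[O:8].C[C:3](C1CCCC1)=[CH2:2]>>C[C@:3]1(C2CCCC2)[N:4]=[N:7][O:8][CH2:2]1`. As drawn, from left to right, this step is a 1,3-dipolar cycloaddition of nitrous oxide to an alkene. Two bonds form, O8-C2 and N4-C3, and a ring of five atoms closes in the product `C[C@@:3]1(C2CCCC2)[CH2:2][O:8][N:7]=[N:4]1`. C2-C3 drops to a single bond, and so does O8-N7.

From these structures the forecaster expected a sluggish dipole. Its linear frame should be strongly stabilised and should have to bend considerably at the saddle point, and that bending should carry a share of the barrier. The two alkyl groups on C3 should push the barrier above that of a bare terminal alkene. The forecaster reasoned that the stability of the linear dipole would limit the net gain from two new sigma bonds, so the step should run downhill.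

For the energies, here the level is ωB97M-V/def2-TZVP//B3LYP-D3(BJ)/def2-SVP in the gas phase, energies are told in electronic energy and a barrier is measured from the separated molecules, save where something else is named. The calculation finds a 29.2 kcal/mol barrier in electronic energy above the separated molecules at ωB97M-V/def2-TZVP//B3LYP-D3(BJ)/def2-SVP in the gas phase. The blind forecast of 30.0 kcal/mol for the barrier in electronic energy above the separated molecules at ωB97M-V/def2-TZVP//B3LYP-D3(BJ)/def2-SVP in the gas phase turned out 0.8 kcal/mol too high, which counts as a hit.

Next in line stands a 30.3 kcal/mol barrier in electronic energy with zero-point energy above the separated molecules at ωB97M-V/def2-TZVP//B3LYP-D3(BJ)/def2-SVP in the gas phase. Enthalpy comes with a 29.4 kcal/mol barrier in enthalpy above the separated molecules at ωB97M-V/def2-TZVP//B3LYP-D3(BJ)/def2-SVP in the gas phase. The same saddle point then shows a 41.8 kcal/mol barrier in free energy (harmonic, 1 atm) above the separated molecules at ωB97M-V/def2-TZVP//B3LYP-D3(BJ)/def2-SVP in the gas phase. The treatment of the low modes brings a 41.9 kcal/mol barrier in free energy (low modes after Grimme, 1 atm) above the separated molecules at ωB97M-V/def2-TZVP//B3LYP-D3(BJ)/def2-SVP in the gas phase. The standard state of a free energy fixes the reference for each species, and for dissolved molecules that reference is a set molar concentration in place of a set gas pressure. That choice brings a 39.9 kcal/mol barrier in free energy (harmonic, 1 M) above the separated molecules at ωB97M-V/def2-TZVP//B3LYP-D3(BJ)/def2-SVP in the gas phase. With both changes the saddle point stands at a 40.0 kcal/mol barrier in free energy (low modes after Grimme, 1 M) above the separated molecules at ωB97M-V/def2-TZVP//B3LYP-D3(BJ)/def2-SVP in the gas phase. At B3LYP-D3(BJ)/def2-SVP in the gas phase, free energy (low modes after Grimme, 1 M) in place of electronic energy raises the barrier, counted from the separated molecules, by 10.8 kcal/mol.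

The geometries can stay while the method changes: on the geometries optimised at B3LYP-D3(BJ)/def2-SVP, the saddle point's and those of the minima on both sides, the barrier in electronic energy above the separated molecules in the gas phase comes to 23.8 kcal/mol at B3LYP-D3(BJ)/def2-SVP, 28.1 kcal/mol at M06-2X/6-311+G(d,p), 28.6 kcal/mol at ωB97X-D/6-311+G(d,p) and 29.2 kcal/mol at ωB97M-V/def2-TZVP. Set against B3LYP-D3(BJ)/def2-SVP, M06-2X/6-311+G(d,p)//B3LYP-D3(BJ)/def2-SVP raises the barrier, counted from the separated molecules, by 4.3 kcal/mol; both barriers are in electronic energy in the gas phase. Set against B3LYP-D3(BJ)/def2-SVP, ωB97X-D/6-311+G(d,p)//B3LYP-D3(BJ)/def2-SVP raises the barrier, counted from the separated molecules, by 4.8 kcal/mol; both barriers are in electronic energy in the gas phase.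

Solvent enters last. Going from the gas phase to a conductor-like polarizable continuum model of acetonitrile at B3LYP-D3(BJ)/def2-SVP, in electronic energy, moves the barrier, counted from the separated molecules, by 0.1 kcal/mol: the two values count as about the same, and going from the gas phase to the SMD (solvation model based on density) continuum model of acetonitrile at B3LYP-D3(BJ)/def2-SVP, in electronic energy, lowers the barrier, counted from the separated molecules, by 1.4 kcal/mol. Going from the gas phase to a conductor-like polarizable continuum model of toluene at B3LYP-D3(BJ)/def2-SVP, in electronic energy, moves the barrier, counted from the separated molecules, by 0.1 kcal/mol: the two values count as about the same, and going from the gas phase to the SMD (solvation model based on density) continuum model of toluene at B3LYP-D3(BJ)/def2-SVP, in electronic energy, moves the barrier, counted from the separated molecules, by 0.9 kcal/mol: the two values count as about the same.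

The path leads on to the ring. The step has a reaction energy of -11.3 kcal/mol in electronic energy between the minima at the two ends of the path at ωB97M-V/def2-TZVP//B3LYP-D3(BJ)/def2-SVP in the gas phase. The geometry's own method has a reaction energy of -5.5 kcal/mol in electronic energy between the minima at the two ends of the path at B3LYP-D3(BJ)/def2-SVP in the gas phase. The calculation reports a reaction energy of -13.9 kcal/mol in electronic energy between the separate, relaxed molecules of the two sides at ωB97M-V/def2-TZVP//B3LYP-D3(BJ)/def2-SVP in the gas phase. The blind forecast of -18.0 kcal/mol for the reaction energy in electronic energy between the separate, relaxed molecules of the two sides at ωB97M-V/def2-TZVP//B3LYP-D3(BJ)/def2-SVP in the gas phase turned out 4.1 kcal/mol too low.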